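Let us start with what is drawn on the board. The reactant `COC[C@H:4]1[CH:7]=[CH:9][CH:3]=[CH:6]1` is a five-membered carbon ring. C4 is the one saturated ring atom; it carries H4 and the methoxymethyl side chain. On either side of C4 sit C7 and C6, each the end of a double bond, and C9 and C3 close the diene at the back of the ring. The ether oxygen sits out in the side chain, away from the ring atoms.

Now the product, `COC[C:4]1=[CH:7][CH:9]=[CH:3][CH2:6]1`. H4 has left C4 and stands on the neighbouring carbon C6. In bonds: H4-C4 breaks and H4-C6 forms. The double bonds shift around the ring with it. C4-C7 rises to a double bond and C9-C3 rises to a double bond, while C7-C9 drops to a single bond and C3-C6 drops to a single bond. The side chain now stands on a carbon of the diene, and C6 is the saturated ring atom.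

So we have one hydrogen passing between adjacent ring carbons. How high is the saddle point for that, and how does the answer depend on the level we ask? Does the reaction energy depend on it as well?

A word on the convention before any energy goes on the board: what follows is electronic energy at B3LYP-D3(BJ)/def2-SVP in the gas phase wherever nothing else is named, with each barrier counted from the reactant at its lowest located minimum. All structures were optimised there, and the other levels are single points on them.

For the climb we write down that on the geometries optimised at B3LYP-D3(BJ)/def2-SVP, the saddle point's and those of the minima on both sides, the barrier in electronic energy above the reactant at its lowest located minimum in the gas phase comes to 25.0 kcal/mol at B3LYP-D3(BJ)/def2-SVP, 26.4 kcal/mol at B3LYP-D3(BJ)/def2-TZVP and 24.4 kcal/mol at ωB97X-D/def2-SVP.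

We take the basis set next and keep everything else. Here, in electronic energy in the gas phase, the change from B3LYP-D3(BJ)/def2-SVP to B3LYP-D3(BJ)/def2-TZVP//B3LYP-D3(BJ)/def2-SVP raises the barrier, counted from the reactant at its lowest located minimum, by 1.4 kcal/mol.

Then the other direction on the board, with the basis set of the geometries. There, in electronic energy in the gas phase, the change from B3LYP-D3(BJ)/def2-SVP to ωB97X-D/def2-SVP//B3LYP-D3(BJ)/def2-SVP moves the barrier, counted from the reactant at its lowest located minimum, by 0.6 kcal/mol, which counts as about the same.

What about the two sides of the step? At the geometry's own level the calculation finds a reaction energy of -2.8 kcal/mol in electronic energy between the separate, relaxed molecules of the two sides at B3LYP-D3(BJ)/def2-SVP in the gas phase. Beside it we write a reaction energy of -2.6 kcal/mol in electronic energy between the separate, relaxed molecules of the two sides at B3LYP-D3(BJ)/def2-TZVP//B3LYP-D3(BJ)/def2-SVP in the gas phase. The third entry in that column is a reaction energy of -2.9 kcal/mol in electronic energy between the separate, relaxed molecules of the two sides at ωB97X-D/def2-SVP//B3LYP-D3(BJ)/def2-SVP in the gas phase.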